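Which bonds change in `CC[C:7]1=[CH:9][CH:4]=[CH:8][C@:3]1(C)[C:1](=O)OC>>CC[C:7]1=[C:3](C)[C@@H:8]([C:1](=O)OC)[CH:4]=[CH:9]1`, and what barrier does the calculation find for this step?

The bond C1-C8 has to be made and the bond C1-C3 has to be broken, and the four ring bonds C3-C7, C4-C9, C8-C4 and C9-C7 change their order in the same step. As drawn, from left to right, this step is a [1,5]-sigmatropic shift of an acyl group around a cyclopentadiene ring.

The reactant is a cyclopentadiene whose five-membered carbon ring runs from C3 through C7, C9, C4 and C8 and back to C3. C3 is the one saturated ring atom: a quaternary stereocentre that carries a methyl group and, through the carbonyl carbon C1, a methyl ester. C7 carries an ethyl group and stands in a double bond to C9, which bears one hydrogen. C4 and C8 each bear one hydrogen and share the second ring double bond.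

The group that moves is the whole ester: C1 keeps its carbonyl oxygen and its methoxy group, and its attachment passes from C3 to C8, a ring neighbour of C3. C7, the other ring neighbour of C3, takes on no new group. The methyl group on C3, the ethyl group on C7 and the hydrogens on C9, C4 and C8 all stay on their atoms. C3-C7 rises to a double bond and C4-C9 rises to a double bond, while C8-C4 drops to a single bond and C9-C7 drops to a single bond. In the product C8 is the saturated ring stereocentre, bearing the ester and a hydrogen, and C3 is a doubly bonded ring carbon bearing the methyl group.

Barriers from the reactant at its lowest located minimum, in electronic energy, in the gas phase, on geometries optimised at B3LYP-D3(BJ)/def2-SVP. At B3LYP-D3(BJ)/def2-SVP this step's barrier is 29.7 kcal/mol, at ωB97M-V/def2-TZVP 32.1 kcal/mol: a move by +2.4 kcal/mol. That move has a median of +2.2 kcal/mol in its class (136 steps computed alike) and runs from 0.0 kcal/mol to +3.3 kcal/mol in eight of ten: this step lies inside that span. In eight of ten or more of these steps the class's median, added to the barrier at B3LYP-D3(BJ)/def2-SVP, gave the barrier at ωB97M-V/def2-TZVP to within 2.2 kcal/mol: on a next step of the class computed alike allow for that much. This step's own sum, 31.9 kcal/mol, misses its barrier at ωB97M-V/def2-TZVP by 0.2 kcal/mol: within the allowance; with nothing added the two barriers lie 2.4 kcal/mol apart; this step is one of the 136 steps counted.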